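`[H]/N=[C:7](/C)[NH2:9].C[CH2:2]C`

The ring of four atoms at the saddle point of this step consists of C2, H2, N9 and C7, and these atoms are read off the reaction as drawn: `[H]/N=[C:7](/C)[NH2:9].C[CH2:2]C>>[H]/N=[C:7](/C)[CH:2](C)C.[NH3:9]`. Sorted by what happens to the bonds, this step stands with steps that start from two molecules, from a public data set, recomputed at one level, in which likewise a carbon-carbon bond forms, a hydrogen-nitrogen bond forms, a carbon-hydrogen bond breaks and a carbon-nitrogen bond breaks. Membership goes by the changing bonds and by which of them share an atom, not by what else the molecules bear; the largest member has 10 non-hydrogen atoms. One reactant is the amidine ethanimidamide, `[H]/N=[C:7](/C)[NH2:9]`. Its carbon C7 bears a methyl group, a double bond to an imine nitrogen that carries one hydrogen, and a single bond to N9, the nitrogen of the amino group. The other reactant is propane, `C[CH2:2]C`. Its central carbon C2 bears two methyl groups and two hydrogens, and one of these hydrogens is H2. Four bonds change. C2-H2 breaks, and C7-N9 breaks. H2-N9 forms, and C2-C7 forms as the new carbon-carbon bond. The ketimine `[H]/N=[C:7](/C)[CH:2](C)C` has C2 bonded to C7, and C2 now bears two methyl groups and one hydrogen. N9 now bears three hydrogens, the former H2 among them, in ammonia, `N`. The two barriers told here count from the separated molecules; in this class two molecules meet at the saddle point; all at B3LYP-D3(BJ)/def2-SVP in the gas phase, the geometries and harmonic frequencies too. No vibration is ever at rest; what all of them keep at absolute zero is the zero-point energy, and its change enters the barrier. This step's barrier: 82.1 kcal/mol in electronic energy, 80.0 kcal/mol with zero-point energy; the correction is -2.1 kcal/mol. 130 steps of the class are counted: their median correction is -1.6 kcal/mol, and four of five run from -2.6 kcal/mol to -0.4 kcal/mol; this step's correction lies inside that range. On a further step of the class take 1.6 kcal/mol off the electronic barrier and keep a margin of 1.2 kcal/mol: that held in at least four of five counted steps. Here: 82.1 kcal/mol less 1.6 kcal/mol leaves 80.5 kcal/mol, against 80.0 kcal/mol computed: 0.5 kcal/mol apart, inside the margin.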